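In `C[N-:8][N+:5]#[C:9]C(F)(F)F.C/[CH:1]=[CH:4]\C=O>>C[N:8]1[N:5]=[C:9](C(F)(F)F)[C@H:1](C)[C@@H:4]1C=O` every atom that gains a new bond already carries a group. In the partner with the two nitrogen atoms, C9 bears a trifluoromethyl group and N8 bears a methyl group, while N5 stands between them with no substituent of its own; as drawn, N5 has a triple bond to C9 and a formal positive charge, and N8 has a formal negative charge. In the partner with the carbonyl group, C1 and C4 share a double bond; C1 bears a methyl group and a hydrogen, and C4 bears a hydrogen and a formyl group, so the carbonyl carbon stands right next to a reacting atom. As drawn, from left to right, this step is a 1,3-dipolar cycloaddition of a nitrile imine to an alkene. Two bonds form, C9-C1 and N8-C4: the carbon with the trifluoromethyl group meets the carbon with the methyl group, and the nitrogen with the methyl group meets the carbon with the formyl group. The double bond C1-C4 drops to a single bond, and the triple bond N5-C9 drops to a double bond. The drawn product holds a five-membered ring, and neither of its nitrogen atoms has a formal charge. Every group named above stays on its atom in that drawing.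

The step can now be followed from the reactant end of its path. Unless something else is named, barriers are counted from the complex of the two partners and given in electronic energy, in the gas phase, at B3LYP-D3(BJ)/def2-SVP. By bond order is meant the Wiberg bond order in the IAO basis, by charge the IAO charge. The atoms to watch are the pairs C9 and C1, and N8 and C4. 25% of the way along the stretch of the path in which the bonds change, the electronic energy at B3LYP-D3(BJ)/def2-SVP in the gas phase lies 5.9 kcal/mol above the complex of the two partners; C9-C1 measures 2.35 Å (bond order 0.21), N8-C4 measures 2.56 Å (0.12). Where on the path does the transition state lie? The transition state is reached at 29% of the stretch of the path in which the bonds change. How high does it stand? The climb comes to a barrier of 6.1 kcal/mol at B3LYP-D3(BJ)/def2-SVP in the gas phase, in electronic energy, above the complex of the two partners, beside a barrier of 9.5 kcal/mol at ωB97M-V/def2-TZVP//B3LYP-D3(BJ)/def2-SVP in the gas phase, in electronic energy, above the complex of the two partners. Is this transition state early or late? Early or late is judged here by the bond orders: on average the two forming bonds have come 21% of their way at the transition state (early under 40%, late over 60%), which makes it early; the place on the way, in per cent of the stretch, is a second measure. Along the path the bonds change in one stage. The transition state has the s-trans shape, with the oxygen of the carbonyl group on C4 on the side of its bond to C4 away from the double bond C1-C4. The two distances to read again are C9-C1 and N8-C4. 96% of the way along the stretch of the path in which the bonds change, the electronic energy at B3LYP-D3(BJ)/def2-SVP in the gas phase lies 43.2 kcal/mol below the complex of the two partners; C9-C1 measures 1.57 Å (bond order 0.96), N8-C4 measures 1.66 Å (0.85). At 96% of that stretch the path is not yet at its end: the energy there lies 13.6 kcal/mol above the minimum at the product end of the path. The calculation gives a reaction energy of -56.8 kcal/mol at B3LYP-D3(BJ)/def2-SVP in the gas phase, in electronic energy, between the minima at the two ends of the path.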